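From the two structures alone the forecaster concluded that neither molecule would be activated for the reaction at hand. The step as drawn is `C[Si](C)(C)[N:3]=[N+:4]=[N-:7].FC(F)(F)OC[C:1]#[CH:5]>>C[Si](C)(C)[n:3]1[n:4][n:7][c:1](COC(F)(F)F)[cH:5]1`. As drawn, from left to right, this step is a 1,3-dipolar cycloaddition of an azide to an alkyne. In the drawing, partner A is `C[Si](C)(C)[N:3]=[N+:4]=[N-:7]`, which bears N3, N4 and N7, and partner B is `[CH:5]#[C:1]COC(F)(F)F`, which bears C1 and C5.

The drawing can be read atom by atom. N3 carries the trimethylsilyl group and N7 stands at the open end of the azide chain. C5 is the terminal alkyne carbon and C1 carries the methylene group that leads to the trifluoromethoxy group. Two bonds form, N3-C5 and N7-C1, and the product holds a five-membered ring made of N3, N4, N7, C1 and C5.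

The forecaster reasoned that the alkyne carries only an alkyl-type substituent. It reasoned that this substituent would neither strongly raise nor strongly lower the frontier orbitals of the alkyne. The forecaster judged the trifluoromethoxy group too remote from the triple bond to matter much. The silyl group on N3 was thought to be a mild donor through nitrogen that would leave partner A essentially unactivated. The forecaster concluded that the barrier above the complex of the two partners would be that of an unactivated pair.

The forecaster assumed that both new bonds would form at once. At the transition state the bond from N3 to the terminal carbon C5 should be the shorter one. The bond from N7 to the substituted carbon C1 should be noticeably longer. The forecaster argued that both bonds would still be long against their final lengths, and that the bending of the azide and the alkyne would already be substantial. The forecaster concluded that the transition state would be central.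

The calculation can now take these points one at a time, with the geometry ahead of any energy. The path runs in one stage. The bond from the silylated nitrogen to the terminal carbon comes out with N3-C5 at 2.12 Å at the transition state. The forecast of 2.15 Å for N3-C5 is 0.03 Å longer than the calculated value and counts as a hit. The same bond closes the path with N3-C5 at 1.36 Å at the product end of the path.

The other new bond lies at the substituted carbon. The saddle point has N7-C1 at 2.20 Å at the transition state. The forecast of 2.35 Å for N7-C1 is 0.15 Å longer than the calculated value and counts as a hit. The path closes here with N7-C1 at 1.36 Å at the product end of the path. Set side by side, N3-C5 at the transition state, 2.12 Å, is shorter than N7-C1, 2.20 Å.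

Bond orders come next, and by bond order is meant the Wiberg bond order in the IAO basis, by charge the IAO charge, at B3LYP-D3(BJ)/def2-SVP. For the two new bonds, the bond order of N3-C5 at the transition state, 0.32, and that of N7-C1, 0.29, are about the same. Within partner A the saddle point has an N3-N4 bond order of 1.50 at the transition state and an N4-N7 bond order of 2.11, and within partner B it has a C5-C1 bond order of 2.52.

Bond orders also give a measure of progress along the path. N3-C5 stands at 25% of its change in bond order, and N7-C1 stands at 22% of its change in bond order. At the transition state, N3-C5 and N7-C1 are about equally far along, with a synchronicity of 0.93 at the transition state. On average the two forming bonds stand at 23% of their change in bond order at the transition state. That brings the discussion to the position of the saddle point on the path. The blind forecast that the transition state would be central does not hold: the saddle point is early.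

Between the two molecules, partner A has given up 0.04 e of charge at the transition state, and partner B has taken up 0.04 e of charge at the transition state.

The energies remain. Energies are given in electronic energy with zero-point energy at ωB97M-V/def2-TZVP//B3LYP-D3(BJ)/def2-SVP in the gas phase and a barrier is counted from the complex of the two partners, unless something else is named. The step as a whole carries a -62.5 kcal/mol reaction energy between the minima at the two ends of the path, in electronic energy with zero-point energy at ωB97M-V/def2-TZVP//B3LYP-D3(BJ)/def2-SVP in the gas phase.

Distortion and interaction can be set apart at the saddle point. Partner by partner, the electronic distortion energy of partner A at B3LYP-D3(BJ)/def2-SVP in the gas phase, 19.5 kcal/mol, is larger than that of partner B, 8.2 kcal/mol. Against these two costs stands an electronic interaction energy of -14.1 kcal/mol between the two distorted partners at the transition state at B3LYP-D3(BJ)/def2-SVP in the gas phase.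

The last question is the height of the saddle point over the complex. Keeping the structures of the saddle point and of the minima on both sides as B3LYP-D3(BJ)/def2-SVP gave them, the barrier in electronic energy with zero-point energy above the complex of the two partners in the gas phase is 19.1 kcal/mol at B3LYP-D3(BJ)/def2-SVP, 25.2 kcal/mol at M06-2X/def2-TZVP, 23.0 kcal/mol at ωB97X-D/6-311+G(d,p), 22.2 kcal/mol at ωB97X-D/def2-SVP and 22.9 kcal/mol at ωB97M-V/def2-TZVP. The blind forecast of 25.0 kcal/mol for the barrier in electronic energy with zero-point energy above the complex of the two partners at ωB97M-V/def2-TZVP//B3LYP-D3(BJ)/def2-SVP in the gas phase lies 2.1 kcal/mol over the calculated value.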